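`[CH2:9]=[N+:5]=[N-:2].C[C:1]([N+](=O)[O-])=[CH2:8]>>C[C@@:1]1([N+](=O)[O-])[N:2]=[N:5][CH2:9][CH2:8]1`

`[CH2:9]=[N+:5]=[N-:2].CC(=O)N(C)[C:1](C)=[CH2:8]>>CC(=O)N(C)[C@@:1]1(C)[N:2]=[N:5][CH2:9][CH2:8]1`

The two reactions drawn here belong to one class: read from left to right, each is a 1,3-dipolar cycloaddition of a diazo compound to an alkene.

Both reactions start from the same dipole, diazomethane, a chain of C9, N5 and N2 with a methylene carbon at one end and a terminal nitrogen at the other. Both alkene partners also share a skeleton: a terminal methylene carbon C8, double-bonded to C1, and a methyl group on C1. In the nitro member and the acetyl(methyl)amino member alike, two bonds form: C9-C8 joins the methylene carbon of the dipole to the methylene carbon of the alkene, and N2-C1 joins the terminal nitrogen to the substituted alkene carbon. In the same step C9-N5 drops to a single bond and C8-C1 drops to a single bond. The one group that is changed stands on C1, an atom that gains a bond. In the nitro member it is a nitro group, attached through its nitrogen. In the acetyl(methyl)amino member it is an amide nitrogen carrying a methyl group and an acetyl group, attached to C1 through that nitrogen. Each product is a five-membered ring running C1, N2, N5, C9, C8, with a double bond between N2 and N5 and methylene groups at C9 and C8. C1 keeps its methyl group and the varied group as its two substituents outside the ring.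

The zero of both barriers is the separated molecules; a gap is called only where it is larger than 1.0 kcal/mol; each structure is optimised at B3LYP-D3(BJ)/def2-SVP, and the harmonic frequencies are computed on it at the same level; the numbers compared are barriers at B3LYP-D3(BJ)/def2-SVP in the gas phase; a zero-point-corrected energy holds the electronic energy and the zero-point energy of the harmonic vibrations.

In electronic energy the barrier is 5.6 kcal/mol for the nitro member and 14.0 kcal/mol for the acetyl(methyl)amino member: the nitro member has the lower one, by 8.4 kcal/mol.

In the zero-point-corrected energy, the nitro member has a barrier of 7.7 kcal/mol and the acetyl(methyl)amino member one of 16.2 kcal/mol: the nitro member has the lower one, by 8.5 kcal/mol.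

Going from electronic energy to the zero-point-corrected energy, the barrier of the nitro member moves by +2.1 kcal/mol, that of the acetyl(methyl)amino member by +2.2 kcal/mol; the gap between the two, counted as the acetyl(methyl)amino member's barrier less the nitro member's, changes from +8.4 kcal/mol to +8.5 kcal/mol, by 0.1 kcal/mol.

Across 122 counted pairs of 139 reactions in this class, by size, the median move is 1.9 kcal/mol for a barrier and 0.2 kcal/mol for a gap, and eight gaps of ten move by 0.3 kcal/mol or less; where the gap is called in electronic energy, in 102 pairs, the order holds in the zero-point-corrected energy in 102, turns in none and is too close to call in none; the count holds this pair too.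

With a further pair of the class in view, the gap in electronic energy stands for the gap in the zero-point-corrected energy, give or take 0.3 kcal/mol in eight cases of ten; a barrier by itself moves by 1.9 kcal/mol in the median, at least twice as far as a gap (0.2 kcal/mol); none of these numbers says how accurate the harmonic treatment is.

Worked on this pair: a move of 0.1 kcal/mol, within the 0.3 kcal/mol that eight of ten keep; the nitro member has the lower barrier in electronic energy and in the zero-point-corrected energy alike: the order holds.

How often such an estimate holds was counted on some computed cases of the class; for further cases it may hold less often.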